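`C=C[C:3]#[N+:4][O-:1].CO/[CH:6]=[CH:5]/[N+](=O)[O-]`

The one position that varies in this series is the group on C6, and five groups are tried there: methoxy, ethyl, isopropyl, trifluoromethyl and cyclopropyl. C6 belongs to the alkene partner, whose other alkene carbon, C5, carries the nitro group; the methoxy case is `CO/C=C/[N+](=O)[O-]`. The reaction partner in all five members is `C=C[C:3]#[N+:4][O-:1]`, in which C3 is bonded to N4 and N4 to O1, with a vinyl group on C3.

The step, written here for the methoxy member, is `C=C[C:3]#[N+:4][O-:1].CO/[CH:6]=[CH:5]/[N+](=O)[O-]>>C=C[C:3]1=[N:4][O:1][C@H:5]([N+](=O)[O-])[C@H:6]1OC`. Two bonds form, C3-C6 and O1-C5, and the reacting atoms make up a ring of five atoms at the transition state. C6-C5 drops to a single bond, and C3-N4, drawn triple in the reactant, is drawn double in the product.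

The drawings place the varied group directly on a carbon that takes up a new bond, and one bond away from the carbon bearing the nitro group. The members fall into groups by the atom attached to C6. Methoxy is joined through oxygen and the other four through carbon. Among those four, the attached carbon of trifluoromethyl, in `O=[N+]([O-])/C=C/C(F)(F)F`, bears three fluorines, while ethyl, isopropyl and cyclopropyl, as in `O=[N+]([O-])/C=C/C1CC1`, are built from carbon and hydrogen alone.

How high is the barrier for each group, and which other quantity changes along with it? For the barriers, energies are given in electronic energy at ωB97M-V/def2-TZVP//B3LYP-D3(BJ)/def2-SVP in the gas phase, unless something else is named, and a barrier is counted from the separated molecules. In the calculation, in rising order of the barrier in electronic energy above the separated molecules at ωB97M-V/def2-TZVP//B3LYP-D3(BJ)/def2-SVP in the gas phase: the trifluoromethyl member, 9.6 kcal/mol; the isopropyl member, 13.5 kcal/mol, and the ethyl member, 14.2 kcal/mol, about the same; the cyclopropyl member, 15.7 kcal/mol; the methoxy member, 17.5 kcal/mol. The five members span a range of 7.9 kcal/mol between the lowest and the highest value of the barrier in electronic energy above the separated molecules at ωB97M-V/def2-TZVP//B3LYP-D3(BJ)/def2-SVP in the gas phase in the series.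

The discussion can now take one quantity at a time. How long is C3-C6 at the transition state in each member? In rising order of the length of C3-C6 at the transition state: the methoxy member, 2.04 Å; the cyclopropyl member, 2.10 Å, and the ethyl member, 2.11 Å, and the isopropyl member, 2.11 Å, about the same; the trifluoromethyl member, 2.17 Å. Does that distance go along with the barrier here? Among the five members, in every pair that differs in both, the lower barrier in electronic energy above the separated molecules at ωB97M-V/def2-TZVP//B3LYP-D3(BJ)/def2-SVP in the gas phase goes with the longer C3-C6 distance at the transition state; in two further pairs the barrier differs though that distance does not.

The second new bond is O1-C5. The optimised structures have O1-C5 measuring 2.27 Å at the transition state of the methoxy member, O1-C5 measuring 2.30 Å at the transition state of the cyclopropyl member and O1-C5 measuring 2.23 Å at the transition state of the trifluoromethyl member. For the two remaining groups the calculation has O1-C5 measuring 2.33 Å at the transition state of the ethyl member and O1-C5 measuring 2.33 Å at the transition state of the isopropyl member. Does the O1-C5 distance go along with the barrier here? Among the five members, in four of the six pairs that differ in both, the lower barrier in electronic energy above the separated molecules at ωB97M-V/def2-TZVP//B3LYP-D3(BJ)/def2-SVP in the gas phase goes with the shorter O1-C5 distance at the transition state, in the other two with the longer: the two do not go one way together; in three further pairs the barrier differs though that distance does not.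

Bond orders come next, and bond orders are Wiberg bond orders in the IAO basis, at B3LYP-D3(BJ)/def2-SVP. Where on the path do the five members stand? The transition state is early in all five members. On average the two forming bonds stand at 32% of their change in bond order at the transition state of the methoxy member, and at the transition state of the methoxy member, O1-C5 is less advanced than C3-C6. On average the two forming bonds stand at 29% of their change in bond order at the transition state of the cyclopropyl member, and at the transition state of the cyclopropyl member, O1-C5 is less advanced than C3-C6. For the other three, on average the two forming bonds stand at 28% of their change in bond order at the transition state of the ethyl member; on average the two forming bonds stand at 28% of their change in bond order at the transition state of the isopropyl member; on average the two forming bonds stand at 28% of their change in bond order at the transition state of the trifluoromethyl member. How evenly do the two new bonds change? In rising order of the synchronicity at the transition state: the methoxy member, 0.72, and the ethyl member, 0.73, and the cyclopropyl member, 0.74, and the isopropyl member, 0.74, about the same; the trifluoromethyl member, 0.83.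

The energy of the whole step remains. The calculation arrives at a reaction energy for the methoxy member of -43.5 kcal/mol in electronic energy between the separate, relaxed molecules of the two sides at ωB97M-V/def2-TZVP//B3LYP-D3(BJ)/def2-SVP in the gas phase. Next to it stands a reaction energy for the cyclopropyl member of -48.8 kcal/mol in electronic energy between the separate, relaxed molecules of the two sides at ωB97M-V/def2-TZVP//B3LYP-D3(BJ)/def2-SVP in the gas phase. Then comes a reaction energy for the ethyl member of -50.4 kcal/mol in electronic energy between the separate, relaxed molecules of the two sides at ωB97M-V/def2-TZVP//B3LYP-D3(BJ)/def2-SVP in the gas phase. Beside that stands a reaction energy for the isopropyl member of -51.1 kcal/mol in electronic energy between the separate, relaxed molecules of the two sides at ωB97M-V/def2-TZVP//B3LYP-D3(BJ)/def2-SVP in the gas phase. The fifth value is a reaction energy for the trifluoromethyl member of -51.7 kcal/mol in electronic energy between the separate, relaxed molecules of the two sides at ωB97M-V/def2-TZVP//B3LYP-D3(BJ)/def2-SVP in the gas phase. Does the reaction energy go along with the barrier here? Among the five members, in every pair that differs in both, the lower barrier in electronic energy above the separated molecules at ωB97M-V/def2-TZVP//B3LYP-D3(BJ)/def2-SVP in the gas phase goes with the lower reaction energy between the separate, relaxed molecules of the two sides; in one further pair the barrier differs though the reaction energy does not.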